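`N[C:5](O)=[O:2].C[CH:6]=[C:4](O)O`

Which bonds have to be made and broken among C4, C5, C6 and O2 in `N[C:5](O)=[O:2].C[CH:6]=[C:4](O)O>>C[CH:6]1[O:2][C:5](N)(O)[C:4]1(O)O`? In this step a carbon-carbon bond forms, a carbon-oxygen bond forms, a carbon-carbon double bond becomes a single bond and a carbon-oxygen double bond becomes a single bond; the steps of its class, steps that start from two molecules, taken from a public data set and computed anew, all share this pattern of bonds between the same elements. Of a structure only the changing bonds, and which of them have an atom in common, decide on membership; 10 non-hydrogen atoms is the largest member's size.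

What are the two molecules? One, `N[C:5](=[O:2])O`, is carbamic acid: C5 carries an amino group, a hydroxyl group and a double bond to O2. The other, `C[CH:6]=[C:4](O)O`, is an alkene with two hydroxyl groups on C4, and its second alkene carbon, C6, carries a methyl group and one hydrogen.

Which atoms meet? The new bond C4-C5 joins the alkene carbon with the two hydroxyl groups to the carbonyl carbon of the acid. The new bond C6-O2 joins the alkene carbon with the methyl group to the carbonyl oxygen.

What becomes of the double bonds? C4-C6 drops to a single bond, and C5-O2 drops to a single bond.

What is new in the product? `C[CH:6]1[O:2][C:5](N)(O)[C:4]1(O)O` is an oxetane, with a four-membered ring of O2, C5, C4 and C6. In that ring O2 bears no hydrogen, C5 bears the amino and hydroxyl groups, C4 bears two hydroxyl groups, and C6 bears the methyl group and a hydrogen.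

Both barriers are electronic energies in the gas phase, counted from the separated molecules, on geometries from B3LYP-D3(BJ)/def2-SVP. This step's barrier reads 70.3 kcal/mol at B3LYP/def2-SVP and 63.9 kcal/mol at B3LYP-D3(BJ)/def2-SVP, a move by -6.4 kcal/mol. In its class, 193 steps computed alike, the same change comes to -5.7 kcal/mol in the median and to between -7.1 kcal/mol and -4.8 kcal/mol in eight of ten: this step lies inside that span. For a next step of this class computed alike, add the class's median to its barrier at B3LYP/def2-SVP and allow 1.4 kcal/mol either way for the barrier at B3LYP-D3(BJ)/def2-SVP: it held in eight of ten or more of these steps. For this step the sum of 70.3 kcal/mol and the median is 64.6 kcal/mol; the barrier at B3LYP-D3(BJ)/def2-SVP is 63.9 kcal/mol, 0.7 kcal/mol away, within the allowance; without the median the distance is 6.4 kcal/mol. This step belongs to the 193 steps counted.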